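`C[n:7]1[n:5][n:1][c:3](-c2ccc(-c3cccc(C(F)(F)F)c3)o2)[n:9]1`

When I look at a structure like this, I go to the ring first. It is a five-membered ring of four nitrogens and one carbon. N7 carries a methyl group. C3, the one ring carbon, carries a furan ring, and the furan in turn carries a phenyl ring bearing a trifluoromethyl group. N9 sits between C3 and N7 with no group on it. N5 and N1 sit side by side on the other side of the ring, also bare. Drawn with labels on the reacting atoms, the step runs `C[n:7]1[n:5][n:1][c:3](-c2ccc(-c3cccc(C(F)(F)F)c3)o2)[n:9]1>>C[N-:7][N+:9]#[C:3]c1ccc(-c2cccc(C(F)(F)F)c2)o1.[N:5]#[N:1]`. The step drawn here, read from left to right, is a loss of dinitrogen from a 2,5-disubstituted tetrazole to a nitrile imine. Two ring bonds break, C3-N1 and N7-N5, and N5 and N1 leave as a small molecule of their own. What stays behind is an open chain of N7, N9 and C3, with the methyl group at one end and the furan at the other. The drawing puts a formal minus charge on N7, a formal plus charge on N9, a triple bond between N9 and C3 and another between N5 and N1.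

How high is the saddle point on the way to that chain? And how many honest numbers are there for that one saddle point? Energies are given in electronic energy at ωB97M-V/def2-TZVP//B3LYP-D3(BJ)/def2-SVP in the gas phase, unless something else is named, and a barrier is counted from the reactant at its lowest located minimum. The calculation gives the step a 51.7 kcal/mol barrier in electronic energy above the reactant at its lowest located minimum at ωB97M-V/def2-TZVP//B3LYP-D3(BJ)/def2-SVP in the gas phase.

Now keep the saddle point and the reactant as they are, and change only the kind of energy. With zero-point energy included, the step shows a 47.9 kcal/mol barrier in electronic energy with zero-point energy above the reactant at its lowest located minimum at ωB97M-V/def2-TZVP//B3LYP-D3(BJ)/def2-SVP in the gas phase. For enthalpy it carries a 48.6 kcal/mol barrier in enthalpy above the reactant at its lowest located minimum at ωB97M-V/def2-TZVP//B3LYP-D3(BJ)/def2-SVP in the gas phase. Free energy with every mode treated as harmonic brings a 46.7 kcal/mol barrier in free energy (harmonic, 1 atm) above the reactant at its lowest located minimum at ωB97M-V/def2-TZVP//B3LYP-D3(BJ)/def2-SVP in the gas phase. The low modes after Grimme give a 47.1 kcal/mol barrier in free energy (low modes after Grimme, 1 atm) above the reactant at its lowest located minimum at ωB97M-V/def2-TZVP//B3LYP-D3(BJ)/def2-SVP in the gas phase. A standard state is the reference concentration of a dissolved species, or the reference pressure of a gas, to which a free energy is referred. On the concentration scale, harmonic free energy gives a 46.7 kcal/mol barrier in free energy (harmonic, 1 M) above the reactant at its lowest located minimum at ωB97M-V/def2-TZVP//B3LYP-D3(BJ)/def2-SVP in the gas phase. Low modes after Grimme on that scale give a 47.1 kcal/mol barrier in free energy (low modes after Grimme, 1 M) above the reactant at its lowest located minimum at ωB97M-V/def2-TZVP//B3LYP-D3(BJ)/def2-SVP in the gas phase.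

Next, keep the geometries and change the method that supplies the energy. The barrier in electronic energy above the reactant at its lowest located minimum in the gas phase, always with the saddle point and the minima on both sides as optimised at B3LYP-D3(BJ)/def2-SVP, comes to 43.8 kcal/mol at B3LYP-D3(BJ)/def2-SVP, 50.4 kcal/mol at M06-2X/6-311+G(d,p), 52.0 kcal/mol at ωB97X-D/def2-TZVP and 51.7 kcal/mol at ωB97M-V/def2-TZVP. Read as a shift, set against B3LYP-D3(BJ)/def2-SVP, M06-2X/6-311+G(d,p)//B3LYP-D3(BJ)/def2-SVP raises the barrier, counted from the reactant at its lowest located minimum, by 6.6 kcal/mol, both in electronic energy in the gas phase. In the same way, set against B3LYP-D3(BJ)/def2-SVP, ωB97X-D/def2-TZVP//B3LYP-D3(BJ)/def2-SVP raises the barrier, counted from the reactant at its lowest located minimum, by 8.2 kcal/mol, both in electronic energy in the gas phase.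

Where does the step lead? The chain and dinitrogen now stand apart. The path shows a reaction energy in electronic energy between the minima at the two ends of the path at B3LYP-D3(BJ)/def2-SVP in the gas phase that comes to 21.8 kcal/mol. The step shows a reaction energy in electronic energy between the minima at the two ends of the path at ωB97M-V/def2-TZVP//B3LYP-D3(BJ)/def2-SVP in the gas phase that comes to 23.9 kcal/mol.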